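Start at the reactant end of the path, with every bond as drawn in `CC(=O)OC[C:5]1=[C:8](C(F)(F)F)[N:7](C)[C:1](=[O:6])[C:3]1=O`. You are looking at a five-membered ring with one nitrogen in it. Walk round it with me. C5 carries the ester side chain and is double-bonded to C8. C8 carries the trifluoromethyl group and is bonded to N7, which carries a methyl group. N7 is bonded to C1, a carbonyl carbon with its oxygen O6. C1 is bonded to C3, the second carbonyl carbon, and C3 closes the ring back to C5. Keep those labels in mind; you will need them all the way along.

Now read the whole step as drawn: `CC(=O)OC[C:5]1=[C:8](C(F)(F)F)[N:7](C)[C:1](=[O:6])[C:3]1=O>>CC(=O)OC[C:5](/[C:8](C(F)(F)F)=[N:7]/C)=[C:3]=O.[C-:1]#[O+:6]`. As drawn, from left to right, this step is a loss of carbon monoxide from a pyrrole-2,3-dione to an imidoylketene.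

Compare the two sides with me. On the right you find two molecules, and one of them is C1 with O6, as carbon monoxide. Two bonds break for that: N7-C1 and C1-C3. The other molecule is an open chain. In it, N7-C8 rises to a double bond, C5-C8 drops to a single bond, and C3-C5 rises to a double bond; in the carbon monoxide, C1-O6 rises to a triple bond. The methyl group stays on N7, the trifluoromethyl group stays on C8, and the ester side chain stays on C5.

The drawings stop there. Two things are open now, and we take them as we reach them: where the transition state lies and how high it stands. For the way between the two ends we turn to the calculation. The level is B3LYP-D3(BJ)/def2-SVP in the gas phase and the energies are given in electronic energy, unless something else is named; a barrier is counted from the minimum at the reactant end of the path. Also, by bond order is meant the Wiberg bond order in the IAO basis.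

Keep your eye on C1, the atom that holds both breaking bonds, N7-C1 and C1-C3. In the calculation, 24% into the stretch of the path in which the bonds change, the electronic energy at B3LYP-D3(BJ)/def2-SVP in the gas phase stands at 33.2 kcal/mol above the minimum at the reactant end of the path; N7-C1 is 1.70 Å long (bond order 0.74), C1-C3 is 1.90 Å long (0.63).

Where does the transition state lie? The transition state comes at 53% of the stretch of the path in which the bonds change.

And how far have the two breaking bonds gone by then? The two breaking bonds have made 73% of their change in bond order at the transition state, on average: by that measure (under 40% early, over 60% late) it is late; where it lies on the way, in per cent of the stretch, is another measure.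

How high is that saddle point? The calculation gives a barrier of 48.2 kcal/mol in electronic energy above the minimum at the reactant end of the path at B3LYP-D3(BJ)/def2-SVP in the gas phase. Right beside it stands a barrier of 45.7 kcal/mol in electronic energy above the minimum at the reactant end of the path at ωB97M-V/def2-TZVP//B3LYP-D3(BJ)/def2-SVP in the gas phase.

Now go on past the saddle point. Look again at N7-C1 and C1-C3. On the computed path, 100% into the stretch of the path in which the bonds change, the electronic energy at B3LYP-D3(BJ)/def2-SVP in the gas phase stands at 42.3 kcal/mol above the minimum at the reactant end of the path; N7-C1 is 2.57 Å long (bond order 0.09), C1-C3 is 2.84 Å long (0.02).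

At 100% of that stretch the path is not yet at its end: the energy there lies 5.4 kcal/mol above the minimum at the product end of the path. For the step as drawn, you get a reaction energy of 36.9 kcal/mol in electronic energy between the minima at the two ends of the path at B3LYP-D3(BJ)/def2-SVP in the gas phase. B3LYP-D3(BJ)/def2-SVP puts this step's reaction energy too high: on the same geometries ωB97M-V/def2-TZVP gives +27.4 kcal/mol.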